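`Br/[CH:7]=[CH:9]/[CH:1]=[CH2:4].O=C1C=C(Br)C(=O)[CH:2]=[CH:5]1`

Start with the ring of six atoms at the saddle point of this step, the ring in which the bonds change: C4, C1, C9 and C7 from one molecule, C2 and C5 from the other, in `Br/[CH:7]=[CH:9]/[CH:1]=[CH2:4].O=C1C=C(Br)C(=O)[CH:2]=[CH:5]1>>O=C1C=C(Br)C(=O)[C@H:2]2[CH2:4][CH:1]=[CH:9][C@@H:7](Br)[C@@H:5]12`. Look at the two molecules the way a chemist does with nothing but the drawing. The open-chain molecule `[CH2:4]=[CH:1]/[CH:9]=[CH:7]/Br` has a methylene end at C4 and a bromine on its other end, C7. The six-membered ring of `O=C1[CH:5]=[CH:2]C(=O)C(Br)=C1` has two carbonyl groups and two carbon-carbon double bonds; one of these bears a bromine, and the other, C2-C5, carries only hydrogens.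

Reading across to the product, two new bonds form: C4-C2 and C7-C5. C1-C9 rises to a double bond. C4-C1 drops to a single bond, C9-C7 drops to a single bond, and C2-C5 drops to a single bond. The product carries a new six-membered ring fused to the old one at C2 and C5, with one bromine on C7 of the new ring and the other still on the old ring. The step drawn here, read from left to right, is a Diels-Alder reaction.

The saddle point is endo: the rest of the dienophile's ring, the ring that holds C2 and C5, points towards the diene's two inner carbons, C1 and C9. The saddle point and the minima on both sides were optimised at B3LYP-D3(BJ)/def2-SVP, and every other level here is a single point on those structures. How high is the barrier at the level of the structures? What does each other level give for this saddle point? How far from the first number does each one stand, and on which side?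

The level here is B3LYP-D3(BJ)/def2-SVP in the gas phase and the kind of energy electronic energy, save where another is named; a barrier is measured from the separated molecules. The calculation gives a 6.5 kcal/mol barrier above the separated molecules, in electronic energy at B3LYP-D3(BJ)/def2-SVP in the gas phase. Next in line comes a 20.7 kcal/mol barrier above the separated molecules, in electronic energy at B3LYP/6-31G(d)//B3LYP-D3(BJ)/def2-SVP in the gas phase. The third level brings a 13.1 kcal/mol barrier above the separated molecules, in electronic energy at M06-2X/def2-TZVP//B3LYP-D3(BJ)/def2-SVP in the gas phase. The fourth level brings a 7.5 kcal/mol barrier above the separated molecules, in electronic energy at PBE0-D3(BJ)/def2-TZVP//B3LYP-D3(BJ)/def2-SVP in the gas phase.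

Now the other end of the path, the product against the starting molecules, with the levels in the same order. The level of the structures has a reaction energy of -44.5 kcal/mol between the separate, relaxed molecules of the two sides, in electronic energy at B3LYP-D3(BJ)/def2-SVP in the gas phase. Next in line comes a reaction energy of -30.6 kcal/mol between the separate, relaxed molecules of the two sides, in electronic energy at B3LYP/6-31G(d)//B3LYP-D3(BJ)/def2-SVP in the gas phase. The third level brings a reaction energy of -41.8 kcal/mol between the separate, relaxed molecules of the two sides, in electronic energy at M06-2X/def2-TZVP//B3LYP-D3(BJ)/def2-SVP in the gas phase. The fourth level brings a reaction energy of -46.5 kcal/mol between the separate, relaxed molecules of the two sides, in electronic energy at PBE0-D3(BJ)/def2-TZVP//B3LYP-D3(BJ)/def2-SVP in the gas phase.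

Back to the barrier, and to the distance of each level from the level of the structures. With B3LYP-D3(BJ)/def2-SVP as the reference, B3LYP/6-31G(d)//B3LYP-D3(BJ)/def2-SVP gives a barrier, counted from the separated molecules, that is 14.2 kcal/mol higher, in electronic energy in the gas phase. For the third level, with B3LYP-D3(BJ)/def2-SVP as the reference, M06-2X/def2-TZVP//B3LYP-D3(BJ)/def2-SVP gives a barrier, counted from the separated molecules, that is 6.6 kcal/mol higher, in electronic energy in the gas phase.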